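What exactly changes between the two sides of this step, atom by atom?

Let us start with the groups that sit on the reacting atoms in the drawing: `O=[c:7]1[o:5][n:3][c:4](-[c:1]2cccc(C3CCC3)c2)[o:9]1>>O=[C:7]=[O:5].c1cc(C2CCC2)c[c:1]([N:3]=[C:4]=[O:9])c1`. The step drawn here, read from left to right, is a loss of carbon dioxide from a dioxazolone to an isocyanate (the Lossen type).

C4 carries a benzene ring through C1, and that benzene ring bears a cyclobutyl group at a position meta to C1. C7 carries an oxygen outside the ring as a carbonyl group; this oxygen has no label. N3 carries no substituent of its own. The left side is one molecule, and its five-membered ring runs through C7, O5, N3, C4 and O9.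

The right side holds two molecules. One is carbon dioxide, built from C7, O5 and the unlabelled carbonyl oxygen. The other is the isocyanate, in which C4 stands between N3 and O9, and N3 is attached to the benzene ring at C1.

Now the bonds. C1-N3 is the new bond: the aryl carbon C1 passes from C4 to N3, and C1-C4 breaks. In the ring, N3-O5 breaks and C7-O9 breaks. These two cuts part the piece holding C7 and O5 from the piece holding N3, C4 and O9. O5 keeps C7 as its one neighbour, and O5-C7 rises to a double bond. O9 keeps C4 as its one neighbour, and C4-O9 rises to a double bond.

The energies are electronic, in the gas phase; the geometries come from B3LYP-D3(BJ)/def2-SVP and stay the same at both levels; reaction energies are differences between the separate, relaxed molecules of the two sides. This step's reaction energy is -40.6 kcal/mol at B3LYP-D3(BJ)/def2-SVP and -37.5 kcal/mol at ωB97M-V/def2-TZVP; that is a shift of +3.1 kcal/mol. In this class, with 256 steps counted, the same change of level shifts the reaction energy by +3.1 kcal/mol in the median, by +2.8 kcal/mol to +3.5 kcal/mol in eight of ten; this step, one of those counted, lies inside that span. For a further step in this class, add 3.1 kcal/mol to its reaction energy at B3LYP-D3(BJ)/def2-SVP to estimate the one at ωB97M-V/def2-TZVP, with a margin of 0.4 kcal/mol, as far as that span reaches from the median; the margin tells how well the one level can stand in for the other in this class, not how accurate either is. Worked on this step, -40.6 kcal/mol plus 3.1 kcal/mol makes -37.5 kcal/mol: the value at ωB97M-V/def2-TZVP, to the tenth.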